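The ring of reacting atoms at the saddle point, six atoms in all, belongs to the reaction `[H]/[N:7]=[CH:8]/[CH:5]=[C:9]=C.N=[CH2:1]>>[H]/N=[CH:1]/[C:9](=C)/[CH:5]=[CH:8]\[NH2:7]`. This step is classed by the bonds that change in it: a carbon-carbon bond forms, a hydrogen-nitrogen bond forms, a carbon-hydrogen bond breaks, a carbon-carbon single bond becomes a double bond, a carbon-carbon double bond becomes a single bond and a carbon-nitrogen double bond becomes a single bond; the other members are steps that start from two molecules, taken from a public data set and computed anew, that share this pattern. Membership goes by the changing bonds and by which of them share an atom, not by what else the molecules bear; the largest member has 9 non-hydrogen atoms. One molecule, `[H]/[N:7]=[CH:8]/[CH:5]=[C:9]=C`, is an open chain of five heavy atoms: N7 carries one hydrogen and is doubly bonded to C8, C8 carries one hydrogen and is singly bonded to C5, C5 carries one hydrogen and is doubly bonded to C9, and C9 is doubly bonded to a methylene end. The partner, `[CH2:1]=N`, is methanimine: C1 is doubly bonded to a nitrogen that carries one hydrogen, and C1 also carries H1 and one further hydrogen. Read in order, the six atoms of the saddle-point ring are C9, C1, H1, N7, C8 and C5, with C5 joined back to C9. C9-C1 forms and joins the two molecules. C1-H1 breaks and N7-H1 forms. N7-C8 drops to a single bond, C5-C8 rises to a double bond and C9-C5 drops to a single bond. In the product, C9 carries the new substituent C1, which now bears one hydrogen, and N7 is an amino nitrogen with two hydrogens. In this class two molecules meet at the saddle point; level, geometries and harmonic frequencies: B3LYP-D3(BJ)/def2-SVP, gas phase; both barriers count from the separated molecules. Zero-point energy is what a molecule's vibrations keep at absolute zero; a barrier takes in its change from starting point to saddle point. This step's barrier: 27.4 kcal/mol in electronic energy, 27.1 kcal/mol with zero-point energy; the correction is -0.3 kcal/mol. The class is counted over 48 steps: their median correction is -1.2 kcal/mol, and four in five of them fall between -2.0 kcal/mol and -0.3 kcal/mol; the step told here lies at the upper end of that range. A margin of 0.9 kcal/mol around the electronic barrier less 1.2 kcal/mol took in at least four in five of these steps: keep it for a further step. 27.4 kcal/mol less 1.2 kcal/mol leaves 26.2 kcal/mol; computed: 27.1 kcal/mol; the gap, 0.9 kcal/mol, lies inside the margin. With the geometries unchanged, a better level, ωB97M-V/def2-TZVP, gives this step an electronic barrier of 36.1 kcal/mol.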